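`O=[N+]([O-])c1ccc([C:8]#[N+:9][O-:2])cc1.C1[CH:1]=[CH:6]1>>O=[N+]([O-])c1ccc([C:8]2=[N:9][O:2][C@@H:6]3C[C@H:1]23)cc1`

`COc1ccc([C:8]#[N+:9][O-:2])cc1.C1[CH:1]=[CH:6]1>>COc1ccc([C:8]2=[N:9][O:2][C@H:6]3C[C@@H:1]23)cc1`

The pair shown is made of two reactions of a single class: from left to right as drawn, a 1,3-dipolar cycloaddition of a nitrile oxide to an alkene each time.

What stays the same in both reactions is the reacting core: cyclopropene, a three-membered ring with its double bond between C1 and C6, and a nitrile oxide unit of the atoms C8, N9 and O2, with a triple bond C8-N9, a formal positive charge on N9 and a formal negative charge on O2. The left-hand side of the 4-nitrophenyl member holds 4-nitrophenyl nitrile oxide and cyclopropene as two separate molecules; the left-hand side of the 4-methoxyphenyl member holds 4-methoxyphenyl nitrile oxide and cyclopropene. The right-hand side of each member is one molecule: a five-membered ring of C8, N9, O2, C6 and C1, fused to the three-membered ring through C1 and C6, with the substituted phenyl ring on C8. C8-C1 and O2-C6 are new bonds. C1-C6 drops to a single bond, shared by the two rings. C8-N9 is a double bond on the right-hand side, and the formal charges on N9 and O2 are gone. The one group that is changed is the substituent on the phenyl ring: a nitro group in the 4-nitrophenyl member, a methoxy group in the 4-methoxyphenyl member. On both sides of each reaction, it stands on the ring carbon opposite the one bonded to C8. It stands on no atom whose bonds change, and next to none.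

Neither kind of energy has structures of its own: structures and harmonic frequencies are those of B3LYP-D3(BJ)/def2-SVP; neither the level nor the medium changes: each number is a reaction energy at B3LYP-D3(BJ)/def2-SVP in the gas phase; two reaction energies within 1.0 kcal/mol of each other are too close to call; otherwise the more negative one is named as the lower; a reaction energy is, for both members, the difference between the separate, relaxed molecules of the two sides, left-hand side subtracted from right-hand side; in the zero-point-corrected energy each molecule's electronic energy is raised by the zero-point energy of its harmonic vibrations.

The 4-nitrophenyl member's reaction energy in electronic energy amounts to -70.5 kcal/mol, the 4-methoxyphenyl member's to -69.0 kcal/mol; the 4-nitrophenyl member's reaction energy is the lower of the two, by 1.5 kcal/mol.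

The reaction energies in the zero-point-corrected energy are -65.5 kcal/mol (the 4-nitrophenyl member) and -64.0 kcal/mol (the 4-methoxyphenyl member); the difference comes to 1.5 kcal/mol, and the lower value belongs to the 4-nitrophenyl member.

Run the 4-methoxyphenyl member's reaction forwards and the 4-nitrophenyl member's backwards, on paper: the energy of that exchange is the 4-methoxyphenyl member's reaction energy less the 4-nitrophenyl member's.

The 4-nitrophenyl member's reaction energy shifts by +5.0 kcal/mol between electronic energy and the zero-point-corrected energy; the 4-methoxyphenyl member's shifts by +5.0 kcal/mol: the difference stays at +1.5 kcal/mol, the same to the tenth.

For 865 pairs from 961 reactions of the class, the median sizes are 3.8 kcal/mol for the shift of a reaction energy and 0.3 kcal/mol for the change of a difference; in eight pairs out of ten the change stays at 0.6 kcal/mol or less; 624 pairs can be ranked in electronic energy, and in the zero-point-corrected energy the ranking is unchanged in 595, reversed in none and lost, as too close, in 29; that count includes this pair.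

For one more pair from the class, take the difference as it stands in electronic energy and use that value in the zero-point-corrected energy: eight pairs out of ten stay within 0.6 kcal/mol; of the 624 ranked pairs the ranking survives in 595; one reaction energy alone shifts by 3.8 kcal/mol in the median, at least double the 0.3 kcal/mol of a difference; whether the harmonic treatment is right in itself, these counts do not say.

In this pair the difference is the same to the tenth at both settings, within the rule's 0.6 kcal/mol; and the 4-nitrophenyl member keeps the lower reaction energy from electronic energy to the zero-point-corrected energy.

How often such an estimate holds was counted on some computed cases of the class; for further cases it may hold less often.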